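On the board we have two molecules, `[OH:7][CH2:1]c1ncco1` and `C[C:8](=[O:5])CF`. In the alcohol, C1 carries O7 and H1, O7 carries H7, and C1 sits on the ring carbon between the oxygen and the nitrogen of a five-membered ring. In the ketone, the carbonyl carbon C8 carries a methyl group and a fluoromethyl group, and O5 is its carbonyl oxygen. We write the step out in full as `c1coc([CH2:1][OH:7])n1.C[C:8](CF)=[O:5]>>c1coc([CH:1]=[O:7])n1.C[C@H:8](CF)[OH:5]`. The step drawn here, read from left to right, is an uncatalysed transfer of two hydrogens from an alcohol to a carbonyl group.

Let us read the drawing. Two bonds form, H1-C8 and H7-O5, and two break, H1-C1 and O7-H7. C1-O7 rises to a double bond, and C8-O5 drops to a single bond. H1 travels from carbon to carbon, and H7 travels from oxygen to oxygen.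

What would one expect from these structures alone? The forecaster pictured H1 moving as a hydride and H7 as a proton. The forecaster reasoned that an uncatalysed transfer of this kind would be costly. It reasoned that no Lewis acid would polarize the carbonyl, and it thought the hydride would reach a weakly activated carbon. The fluoromethyl group should help by making C8 a better hydride acceptor. The ring on C1 should work the opposite way for hydride release. The forecaster judged the overall energy balance to be close to even. From that balance the transition state should sit roughly midway. The forecaster argued that O5 would draw H7 across early; the new H7-O5 bond should form ahead of the loss of O7-H7. The forecaster pictured a single cyclic transition state, and it expected one continuous stage with no hidden intermediate.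

Now we turn to the calculation. For everything below, the level is B3LYP-D3(BJ)/def2-SVP in the gas phase, the energies are given in electronic energy and a barrier is counted from the complex of the two partners, unless something else is named. The charges are IAO charges and the bond orders are of Wiberg's kind, in the IAO basis.

We watch H1 and H7 on the path, and at 6% of the stretch of the path in which the bonds change, the electronic energy at B3LYP-D3(BJ)/def2-SVP in the gas phase is 18.6 kcal/mol above the complex of the two partners, with H1-C8 at 1.81 Å (bond order 0.07), H7-O5 at 1.55 Å (0.14), H1-C1 at 1.12 Å (0.85), O7-H7 at 0.98 Å (0.73).

Where does the transition state lie? The transition state lies at 38% of the stretch of the path in which the bonds change. How high does the climb go? The calculation gives a 41.4 kcal/mol barrier in electronic energy above the complex of the two partners at ωB97M-V/def2-TZVP//B3LYP-D3(BJ)/def2-SVP in the gas phase. Beside it we set a 35.1 kcal/mol barrier in electronic energy above the complex of the two partners at B3LYP-D3(BJ)/def2-SVP in the gas phase. The blind forecast of 37.0 kcal/mol for the barrier in electronic energy above the complex of the two partners at B3LYP-D3(BJ)/def2-SVP in the gas phase lies 1.9 kcal/mol over the calculated value and counts as a hit.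

And how far along are the bonds at the saddle? The blind forecast that the transition state would be central holds: at the transition state the four forming and breaking bonds stand, on average, at 48% of their change in bond order; under 40% counts as early and over 60% as late, so it is central; the per cent of the stretch measures something else, the place on the way. What of the two bonds that break, H1-C1 and O7-H7? Along the path H1-C1 and O7-H7 change together. Now the timing at O5. The blind forecast that H7-O5 would change before O7-H7 along the path stays open: the calculation does not settle it. As for the course of the whole path, the forecast that the path would run in one stage holds: the path runs in one stage.

Then we look at C8 and O5, and at 49% of the stretch of the path in which the bonds change, the electronic energy at B3LYP-D3(BJ)/def2-SVP in the gas phase is 29.2 kcal/mol above the complex of the two partners, with H1-C8 at 1.17 Å (bond order 0.69), H7-O5 at 1.02 Å (0.65), H1-C1 at 1.55 Å (0.21), O7-H7 at 1.40 Å (0.22). The point at 49% of that stretch is not the path's end: its energy stands 21.5 kcal/mol above the minimum at the product end of the path. We close with a reaction energy of 7.7 kcal/mol in electronic energy between the minima at the two ends of the path at B3LYP-D3(BJ)/def2-SVP in the gas phase. At this level and between these minima, the step is more uphill than the nearly even balance that the forecaster expected.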